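`O=[S@@:3](c1c(F)c(F)c(F)c(F)c1F)[O:6][CH2:2][C:7]#[CH:1]`

Notes to self, straight from the drawing. Sulfur S3 carries a pentafluorophenyl ring, an unlabelled oxo oxygen and O6; O6 links on to the methylene carbon C2, and C2 is bonded to C7 of a terminal alkyne whose end carbon C1 bears one hydrogen: `O=[S@@:3](c1c(F)c(F)c(F)c(F)c1F)[O:6][CH2:2][C:7]#[CH:1]>>O=[S@:3](c1c(F)c(F)c(F)c(F)c1F)([CH:1]=[C:7]=[CH2:2])=[O:6]`. The step drawn here, read from left to right, is a [2,3] rearrangement of a propargyl sulfinate to an allenyl sulfone.

The reactant is a neutral molecule with three groups on S3, and the chain hangs from sulfur through oxygen, by way of C2. The product is neutral as well, with four groups on S3, and its chain is tied straight to sulfur at the other end, through C1. That chain is now an allene: C7 is the middle carbon, double-bonded to both neighbours, C1 holds sulfur and one hydrogen, and C2 is the methylene end. Two bonds are drawn as forming or breaking: C1-S3 forms and C2-O6 breaks. O6 leaves C2, and O6-S3 rises to a double bond, which gives the product two oxygens double-bonded to S3. In the carbon chain, C7-C2 rises to a double bond, and C1-C7 goes from triple to double. At the saddle point the reacting atoms S3, O6, C2, C7 and C1 form a ring of five atoms.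

All barriers rest on electronic energies from B3LYP-D3(BJ)/def2-SVP; each barrier stands above the reactant at its lowest located minimum; nothing was optimised in a solvent model: the gas-phase geometries are kept, and the energy in such a model is computed on them as they are. This step has a barrier of 38.9 kcal/mol in the gas phase and one of 37.9 kcal/mol in a conductor-like polarizable continuum model of toluene, a shift of -1.0 kcal/mol with the change of medium. Across the 79 steps counted in this class, this change of medium moves the barrier by -1.0 kcal/mol in the median; -1.6 kcal/mol to -0.7 kcal/mol covers eight of ten steps; this step, itself counted, lies within that span. Turning to a further step of this class, the barrier in the conductor-like model of toluene is estimated as the one in the gas phase less 1.0 kcal/mol, the margin being 0.6 kcal/mol, the farthest that the span runs from its median; what the margin covers is the shift's spread among the counted steps, not a model's error; at 0.6 kcal/mol the margin is over half of the median's 1.0 kcal/mol: the rule says which way the barrier shifts rather than how far. For the step at hand, 38.9 kcal/mol less 1.0 kcal/mol gives 37.9 kcal/mol, the very value computed in the conductor-like model of toluene, to the tenth; the barrier in the gas phase, left as it is, lies 1.0 kcal/mol from the value computed in the conductor-like model of toluene. The def2-SVP basis is too small for the bonds of oxidised sulfur. This step's gas-phase barrier is better taken from ωB97M-V/def2-TZVP, which on the same geometries gives 33.4 kcal/mol.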